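Start with the drawing, `CC(=O)N[C:8](/[CH:9]=[CH:1]\[CH:5]=[CH2:6])=[CH2:4]>>CC(=O)N[C:8]1=[CH:9][CH:1]=[CH:5][CH2:6][CH2:4]1`, and look at what sits on the reacting atoms. The acetamido group hangs on C8, an inner carbon of the chain. C4 and C6 are methylene ends that carry only hydrogens, and C9, C1 and C5 each carry one hydrogen.

Which bonds must change? C6-C4 forms as the new bond. C5-C1 and C9-C8 rise to double bonds, and C6-C5, C1-C9 and C8-C4 drop to single bonds. The product as drawn holds a six-membered ring.

The step drawn here, read from left to right, is a 6 pi electrocyclic ring closure.

What could you foresee from this? The forecaster reasoned from the parent closure as its reference. It reasoned that the nitrogen on C8 should push electron density into the termini (a mistake, since by resonance it feeds C4 but not C6), and that this push should bring the barrier below the parent's. The forecaster assumed that the cost of reaching the closing shape from the lowest minimum would count toward the barrier. It argued that trading a pi bond for a sigma bond should supply the driving force, and that the new linearly conjugated dienamide should add to it.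

So how high is the climb? Unless something else is named, an energy here is an electronic energy at ωB97M-V/def2-TZVP on geometries from B3LYP-D3(BJ)/def2-SVP in the gas phase, and a barrier is counted from the reactant at its lowest located minimum. The calculation arrives at a barrier of 27.1 kcal/mol in electronic energy above the reactant at its lowest located minimum at ωB97M-V/def2-TZVP//B3LYP-D3(BJ)/def2-SVP in the gas phase. The blind forecast of 28.0 kcal/mol for the barrier in electronic energy above the reactant at its lowest located minimum at ωB97M-V/def2-TZVP//B3LYP-D3(BJ)/def2-SVP in the gas phase was 0.9 kcal/mol too high, which counts as a hit.

Now change the kind of energy. Add zero-point energy and you have a barrier of 26.7 kcal/mol in electronic energy with zero-point energy above the reactant at its lowest located minimum at ωB97M-V/def2-TZVP//B3LYP-D3(BJ)/def2-SVP in the gas phase. Enthalpy comes to a barrier of 26.2 kcal/mol in enthalpy above the reactant at its lowest located minimum at ωB97M-V/def2-TZVP//B3LYP-D3(BJ)/def2-SVP in the gas phase. Next stands a barrier of 27.0 kcal/mol in free energy (harmonic, 1 atm) above the reactant at its lowest located minimum at ωB97M-V/def2-TZVP//B3LYP-D3(BJ)/def2-SVP in the gas phase. Change the standard state and you have a barrier of 27.0 kcal/mol in free energy (harmonic, 1 M) above the reactant at its lowest located minimum at ωB97M-V/def2-TZVP//B3LYP-D3(BJ)/def2-SVP in the gas phase.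

What is the treatment of low modes after Grimme? Each vibration's entropy is placed between that of a harmonic oscillator and that of a free rotor, the softer vibrations lying closer to the rotor, while zero-point energy and enthalpy stay harmonic. That treatment yields a barrier of 27.2 kcal/mol in free energy (low modes after Grimme, 1 atm) above the reactant at its lowest located minimum at ωB97M-V/def2-TZVP//B3LYP-D3(BJ)/def2-SVP in the gas phase. At the other standard state you find a barrier of 27.2 kcal/mol in free energy (low modes after Grimme, 1 M) above the reactant at its lowest located minimum at ωB97M-V/def2-TZVP//B3LYP-D3(BJ)/def2-SVP in the gas phase.

Now hold the geometries and vary the method. Keeping the structures of the saddle point and of the minima on both sides as B3LYP-D3(BJ)/def2-SVP gave them, the barrier in electronic energy above the reactant at its lowest located minimum in the gas phase is 25.0 kcal/mol at B3LYP-D3(BJ)/def2-SVP, 27.3 kcal/mol at M06-2X/def2-TZVP, 27.3 kcal/mol at ωB97X-D/def2-TZVP and 27.1 kcal/mol at ωB97M-V/def2-TZVP. Set against B3LYP-D3(BJ)/def2-SVP, M06-2X/def2-TZVP//B3LYP-D3(BJ)/def2-SVP raises the barrier, counted from the reactant at its lowest located minimum, by 2.3 kcal/mol, both in electronic energy in the gas phase. Set against B3LYP-D3(BJ)/def2-SVP, ωB97X-D/def2-TZVP//B3LYP-D3(BJ)/def2-SVP raises the barrier, counted from the reactant at its lowest located minimum, by 2.3 kcal/mol, both in electronic energy in the gas phase.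

And a surrounding solvent? Going from the gas phase to a conductor-like polarizable continuum model of acetonitrile at B3LYP-D3(BJ)/def2-SVP, in electronic energy, moves the barrier, counted from the reactant at its lowest located minimum, by 0.5 kcal/mol, which counts as about the same, and going from the gas phase to the SMD (solvation model based on density) continuum model of acetonitrile at B3LYP-D3(BJ)/def2-SVP, in electronic energy, moves the barrier, counted from the reactant at its lowest located minimum, by 1.0 kcal/mol, which counts as about the same. Turn to the second solvent: going from the gas phase to a conductor-like polarizable continuum model of toluene at B3LYP-D3(BJ)/def2-SVP, in electronic energy, moves the barrier, counted from the reactant at its lowest located minimum, by 0.3 kcal/mol, which counts as about the same, and going from the gas phase to the SMD (solvation model based on density) continuum model of toluene at B3LYP-D3(BJ)/def2-SVP, in electronic energy, moves the barrier, counted from the reactant at its lowest located minimum, by 0.8 kcal/mol, which counts as about the same.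

Where does the step lead? The path ends with a reaction energy in electronic energy between the minima at the two ends of the path at ωB97M-V/def2-TZVP//B3LYP-D3(BJ)/def2-SVP in the gas phase that comes to -27.0 kcal/mol. The geometry's own method has a reaction energy in electronic energy between the minima at the two ends of the path at B3LYP-D3(BJ)/def2-SVP in the gas phase that comes to -27.0 kcal/mol. The calculation adds a reaction energy in electronic energy between the separate, relaxed molecules of the two sides at ωB97M-V/def2-TZVP//B3LYP-D3(BJ)/def2-SVP in the gas phase that comes to -23.2 kcal/mol. The blind forecast of -19.0 kcal/mol for the reaction energy in electronic energy between the separate, relaxed molecules of the two sides at ωB97M-V/def2-TZVP//B3LYP-D3(BJ)/def2-SVP in the gas phase was 4.2 kcal/mol too high.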